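`Clc1ccc([C:7]#[N+:5][S-:9])cc1.C[C:3]#[CH:6]>>C[c:3]1[c:7](-c2ccc(Cl)cc2)[n:5][s:9][cH:6]1`

`Clc1ccc([C:7]#[N+:5][S-:9])cc1.CS[C:3]#[CH:6]>>CS[c:3]1[c:7](-c2ccc(Cl)cc2)[n:5][s:9][cH:6]1`

Each of the two reactions drawn here, read from left to right, is a 1,3-dipolar cycloaddition of a nitrile sulfide to an alkyne.

The single change between the two structures is the group on C3 of the alkyne: the methyl member carries a methyl group there, the methylthio member a methylthio group, bound to C3 through its sulfur atom. C3 is a reacting atom, and the group sits directly on it. The alkyne of the methyl member is propyne, that of the methylthio member methyl ethynyl sulfide; in both, the other alkyne carbon, C6, carries a hydrogen atom. The partner is the same nitrile sulfide in both reactions, with a para-chlorophenyl ring on C7, a triple bond C7-N5, a positive formal charge on N5 and a negative one on the terminal S9. Two bonds form in each reaction: C7-C3 joins the aryl-bearing carbon to the substituted alkyne carbon, and S9-C6 joins the sulfur to the alkyne carbon with the hydrogen. No drawn bond breaks. C7-N5 and C3-C6, triple in the reactants, end up as bonds of the new ring. Each product is a neutral isothiazole, a five-membered ring of one sulfur, one nitrogen and three carbon atoms. The ring runs S9, N5, C7, C3, C6; the para-chlorophenyl ring stands on C7, the methyl or methylthio group on C3, and the hydrogen on C6.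

The kind of energy and the medium stay the same throughout: electronic energy, in the gas phase; no structure is optimised anew for either level: the geometries are those of B3LYP-D3(BJ)/def2-SVP; two barriers that lie 1.0 kcal/mol or less apart count as too close to call; for either member a barrier is the height above the separated molecules.

At B3LYP-D3(BJ)/def2-SVP the barrier is 9.9 kcal/mol for the methyl member and 5.7 kcal/mol for the methylthio member: the methylthio member has the lower barrier, by 4.2 kcal/mol.

The barriers at B3LYP-D3(BJ)/def2-TZVP are 12.1 kcal/mol for the methyl member and 7.8 kcal/mol for the methylthio member: the two lie 4.3 kcal/mol apart, and the methylthio member has the lower barrier.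

With the change of level the methyl member's barrier moves by +2.2 kcal/mol and the methylthio member's by +2.1 kcal/mol; the gap between the two, counted as the methylthio member's barrier less the methyl member's, changes from -4.2 kcal/mol to -4.3 kcal/mol, by 0.1 kcal/mol.

Across 312 counted pairs of 247 reactions in this class, a single barrier moves by a median of 2.2 kcal/mol, the gap of a pair by a median of 0.2 kcal/mol, signs left aside; eight of ten gaps stay within 0.6 kcal/mol; among the 99 pairs with a called gap at B3LYP-D3(BJ)/def2-SVP the order is the same at B3LYP-D3(BJ)/def2-TZVP for 81, the other way round for none and too close to call for 18; this pair is among those counted.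

For a further pair of this class, the gap at B3LYP-D3(BJ)/def2-SVP carries over to B3LYP-D3(BJ)/def2-TZVP as it is, within 0.6 kcal/mol in eight cases of ten; a single barrier is another matter: its median move, 2.2 kcal/mol, is at least twice the gap's, 0.2 kcal/mol; these numbers are on the change of level alone, not on how true either level is.

For this pair the gap's move is 0.1 kcal/mol: within the 0.6 kcal/mol that covers eight cases of ten; the order of the two holds, with the methylthio member the lower at B3LYP-D3(BJ)/def2-SVP as at B3LYP-D3(BJ)/def2-TZVP.

How often such an estimate holds was counted on some computed cases of the class; for further cases it may hold less often.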